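In `CC(C)(C1OCCO1)[C:8]#[CH:7].C[S:6][OH:1]>>CC(C)(C1OCCO1)/[CH:8]=[CH:7]/[S@:6](C)=[O:1]`, two bonds have to be made, C8-H1 and C7-S6, and one has to break, O1-H1. H1 starts on O1 and ends on C8. S6 starts with a methyl group and O1 as its neighbours and ends with C7 as a third.

On the left stand two molecules. The alkyne `[CH:7]#[C:8]C(C)(C)C1OCCO1` is terminal: C7 carries its own hydrogen, and C8 is joined to a quaternary carbon. That carbon bears two methyl groups and a ring. The ring has five members, two of them oxygen atoms. The partner `C[S:6][OH:1]` holds a methyl group on S6 and H1 on O1.

On the right stands `C[S@:6](=[O:1])/[CH:7]=[CH:8]/C(C)(C)C1OCCO1`. There C8 carries the former H1, C7 carries S6, and S6 is drawn with a double bond to O1. The link C8-C7 is drawn triple on the left and double on the right.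

As drawn, from left to right, this step is a syn addition of a sulfenic acid to an alkyne over five centres, giving the vinyl sulfoxide.

Two matters stay open from the drawing alone: where on the way the transition state lies, and whether the bonds change in one go or in turn.

Two conventions come in here. Energies are given in electronic energy at B3LYP-D3(BJ)/def2-SVP in the gas phase and a barrier is counted from the complex of the two partners, unless something else is named. The bond orders are of Wiberg's kind, in the IAO basis. The path has a single stage.

The three distances to watch are C8-H1, O1-H1 and C7-S6. Once 24% of the stretch of the path in which the bonds change lies behind, the electronic energy at B3LYP-D3(BJ)/def2-SVP in the gas phase has come to 14.1 kcal/mol above the complex of the two partners; C8-H1 measures 1.80 Å (bond order 0.11), C7-S6 measures 2.57 Å (0.16), O1-H1 measures 1.01 Å (0.74).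

Where does the transition state lie? 45% of the stretch of the path in which the bonds change lies before the transition state. The climb comes out as a barrier of 19.3 kcal/mol above the complex of the two partners, in electronic energy at B3LYP-D3(BJ)/def2-SVP in the gas phase. Next to it stands a barrier of 22.8 kcal/mol above the complex of the two partners, in electronic energy at ωB97M-V/def2-TZVP//B3LYP-D3(BJ)/def2-SVP in the gas phase.

How far have the bonds come at that saddle point? Judged by how far the bond changes have come at the transition state, 41% on average (under 40% early, over 60% late), the transition state is central; the per cent of the stretch says where it lies on the way, which is another measure.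

H1 has two bonds in play, the one on O1 and the one on C8. Do O1-H1 and C8-H1 change together or one after the other? Along the path O1-H1 and C8-H1 change together. O1-H1 and C8-H1 are about equally far along at the transition state.

And where does C7-S6 stand beside them? C7-S6 reaches half of its change at 47% of the stretch of the path in which the bonds change, C8-H1 reaches half of its change at 47% of that stretch, and O1-H1 reaches half of its change at 47% of that stretch.

Past the transition state the path goes on. The bonds to read again are O1-H1, C8-H1 and C7-S6. Once 73% of the stretch of the path in which the bonds change lies behind, the electronic energy at B3LYP-D3(BJ)/def2-SVP in the gas phase has come to 2.4 kcal/mol above the complex of the two partners; C8-H1 measures 1.11 Å (bond order 0.80), C7-S6 measures 2.08 Å (0.73), O1-H1 measures 1.72 Å (0.10).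

The path goes on beyond the point at 73% of that stretch: the energy there is still 17.5 kcal/mol above the minimum at the product end of the path. The calculation gives a -15.1 kcal/mol reaction energy between the minima at the two ends of the path, in electronic energy at B3LYP-D3(BJ)/def2-SVP in the gas phase. A basis as small as def2-SVP describes oxidised sulfur poorly. This step's reaction energy is better taken from ωB97M-V/def2-TZVP, which on the same geometries gives -22.2 kcal/mol.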